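Which bonds have to be broken and made in `C[C@@H:9]1[CH:2]=[C:1](Br)[CH2:5][C:3](=O)[O:8]1>>C/[CH:9]=[CH:2]\[C:1](Br)=[CH2:5].O=[C:3]=[O:8]`?

As drawn, from left to right, this step is a retro-hetero-Diels-Alder loss of carbon dioxide from a 3,6-dihydro-2-pyranone to a diene.

C5-C3 and C9-O8 break, and both lie in the ring; no new bond joins two atoms that were apart. The reactant is a six-membered cyclic ester. In it, C3 carries the carbonyl oxygen and is bonded to the ring oxygen O8, and O8 is bonded to C9. C5 is a methylene between C3 and C1. C1 bears the bromine and is double-bonded to C2, while C9 bears a methyl group and a hydrogen and is a stereocentre. On the product side, O8-C3 rises to a double bond, and C3 leaves with its two oxygens as carbon dioxide. The other product is an open chain: C5-C1 rises to a double bond, C1-C2 drops to a single bond, and C2-C9 rises to a double bond. It is drawn with the methyl group and C1 cis across C2-C9.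

All energies are electronic energies in the gas phase; one set of geometries, optimised at B3LYP-D3(BJ)/def2-SVP, serves both levels; reaction energies are differences between the separate, relaxed molecules of the two sides. For this step the calculation gives a reaction energy of 1.6 kcal/mol at B3LYP/def2-SVP and of 5.7 kcal/mol at B3LYP-D3(BJ)/def2-SVP: the reaction energy shifts by +4.1 kcal/mol. In this class, with 492 steps counted, the same change of level shifts the reaction energy by +4.3 kcal/mol in the median, by +3.6 kcal/mol to +5.9 kcal/mol in eight of ten; this step, one of those counted, lies inside that span. Given a further step of the class, add 4.3 kcal/mol to its reaction energy at B3LYP/def2-SVP to estimate the one at B3LYP-D3(BJ)/def2-SVP; the margin is 1.6 kcal/mol (how far the span above reaches from its median); that margin is on the change of level alone. This step by the rule: 1.6 kcal/mol plus 4.3 kcal/mol comes to 5.9 kcal/mol, where B3LYP-D3(BJ)/def2-SVP gives 5.7 kcal/mol, a gap of 0.2 kcal/mol, inside the margin.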